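In `F[C:5]1=[CH:11][CH2:7][CH2:10][CH:4]=[CH:3]1.CN1C(=O)[CH:9]=[CH:13]C1=O>>F[c:5]1[cH:11][cH:7][cH:10][cH:4][cH:3]1.CN1C(=O)[CH2:9][CH2:13]C1=O` the bonds to be made are H7-C9 and H10-C13, and the bonds to be broken are H7-C7 and C10-H10. As drawn, from left to right, this step is a transfer of two hydrogens from a dihydroarene to an alkene, drawn as one step. One molecule is a six-membered carbon ring with fluorine on C5. Its ring runs C5, C11, C7, C10, C4, C3 and back to C5, with double bonds at C5-C11 and C4-C3, joined through the C3-C5 single bond. C7 and C10 are the two neighbouring saturated ring carbons, and each carries two hydrogens: H7 is one of the pair on C7, H10 one of the pair on C10. C11 stands between C7 and C5, while C4 and C3 stand between C10 and C5. The other molecule is a five-membered imide ring: a nitrogen with a methyl group, two carbonyl carbons bonded to that nitrogen, and C9 and C13 joined by a double bond between those carbonyl carbons. C9 and C13 each carry one hydrogen and one carbonyl carbon. H7 leaves C7 and ends on C9; H10 leaves C10 and ends on C13. C9-C13 drops to a single bond. In the six-membered ring, C7-C10, C7-C11, C10-C4 and C3-C5 gain double-bond character, and C4-C3 and C5-C11 become bonds of a benzene ring, drawn alike with the other four. The products are fluorobenzene, with one hydrogen left on C7 and one on C10, and the saturated imide, with two hydrogens each on C9 and C13. Gas phase, electronic energies, barriers from the separated molecules; the geometries come from B3LYP-D3(BJ)/def2-SVP. Between B3LYP-D3(BJ)/def2-SVP and B3LYP-D3(BJ)/def2-TZVP this step's barrier moves by +5.2 kcal/mol: from 14.8 kcal/mol to 20.0 kcal/mol. Eight of ten of the 33 steps of its class computed alike show a move between +3.4 kcal/mol and +4.9 kcal/mol, with a median of +4.1 kcal/mol: this step lies over the upper end of that span. In eight of ten or more of these steps the class's median, added to the barrier at B3LYP-D3(BJ)/def2-SVP, gave the barrier at B3LYP-D3(BJ)/def2-TZVP to within 0.8 kcal/mol: on a next step of the class computed alike allow for that much. On this step itself 14.8 kcal/mol with the median added gives 18.9 kcal/mol, 1.1 kcal/mol from the 20.0 kcal/mol at B3LYP-D3(BJ)/def2-TZVP: outside that allowance; taken as it is, the barrier at B3LYP-D3(BJ)/def2-SVP misses that at B3LYP-D3(BJ)/def2-TZVP by 5.2 kcal/mol; this step is itself among the 33 steps counted.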